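`c1cccc(c1)/C=C1\[CH2:2][N:3]([CH2:4][C@@H]2[C@H](N(N=C21)C)c1ccccc1)[C:5](=[O:6])[CH2:1]C`

Carbonyl carbon C5 carries oxygen O6 and methylene C1, the start of an ethyl arm, while ring nitrogen N3 carries the methylenes C2 and C4. `c1cccc(c1)/C=C1\[CH2:2][N:3]([CH2:4][C@@H]2[C@H](N(N=C21)C)c1ccccc1)[C:5](=[O:6])[CH2:1]C` The moving part is C5-N3. What happens here is a rotation about the bond from carbon to nitrogen of a tertiary amide. C2 links N3 to the ring carbon bearing the benzylidene group, and C4 links N3 to the ring-fusion methine shared with the pyrazoline. Both geometries and energies rest on a neural network potential named OrbMol v2.

The forecaster saw the kind of step, the drawing and a short note on the start, and no number. It reasoned that the barrier came mainly from losing the overlap between the nitrogen lone pair and the carbonyl, and that with nothing around the molecule to stabilise the polar planar form, the barrier should sit below its value in a polar medium. It judged that the ethyl side of the acyl group, through C1, crowded the planar form before the turn against the neighbouring ring methylene, which raised that form slightly and trimmed the barrier, and it saw nothing unusual at N3, whose angle the ring kept fairly normal and which could pyramidalise freely at the saddle point. It noted that the rotamers differed only in which ring methylene faced oxygen and which faced C1. C2, allylic and beside the benzylidene whose phenyl probably leaned toward it, looked the more hindered flank, whereas the pyrazoline bulk lay further from C4, and the forecaster thought C2 better placed beside the small oxygen, as before the turn. Moving C1 next to C2 therefore looked likely to cost a little, leaving the form after the turn slightly higher. At the saddle point it expected the carbon-nitrogen bond to lose its partial double-bond character and stretch toward a single bond between an amine nitrogen and an acyl carbon.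

Numbers mean gas-phase electronic energy, counted from the starting form, unless said otherwise. The turn presents a barrier of 15.1 kcal/mol in electronic energy and a free energy barrier of 14.7 kcal/mol at 298 K and one atmosphere (Grimme's treatment of low modes). A single initial conformer stands behind the barrier. On the barrier in electronic energy the forecaster named 15.5 kcal/mol, which is 0.4 kcal/mol too high. The second minimum sits 1.4 kcal/mol below the first in electronic energy, which leaves a return barrier of 16.5 kcal/mol in electronic energy. The free energy of the step at 298 K comes to -1.4 kcal/mol. The forecast of 0.4 kcal/mol for the end minus the start in electronic energy lay 1.8 kcal/mol too high. OrbMol v2 stands in for ωB97M-V in def2-TZVPD.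

C2 and C4 trade places: C2 is on the side of O6 before the turn, C4 after the turn. At the transition state C2 and C4 straddle the carbonyl plane and lean toward O6. The dihedral angle O6-C5-N3-C2 passes from about -10° before the turn to 65° at the saddle and to about 165° after the turn, and at the transition state the torsion angle O6-C5-N3-C4 comes to -64°; it is about -170° before the turn and about 15° after the turn. At the transition state C5-N3 measures 1.44 Å; it is 1.37 Å before the turn and 1.38 Å after the turn. For the axis at the transition state the guess, 1.44 Å, equals what was computed. The angle sum at N3 goes from 357° before the turn to about 340° at the saddle and to 353° after the turn. At the saddle point C5-O6 stands at 1.20 Å; it is 1.22 Å before the turn and 1.22 Å after the turn, and C5-C1 goes from 1.52 Å before the turn to 1.50 Å in the transition structure and to 1.52 Å after the turn. Only one of the two paths over the top was computed.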